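`C[C:7]#[N+:3][CH2-:4].CCS[CH:1]=[CH2:6]`

Bonds to sort out. C7-C1 forms. C4-C6 forms. Those are the two new bonds, and there is none that breaks outright as drawn.

Now the molecules. One partner is `C[C:7]#[N+:3][CH2-:4]`. It carries a methyl group on C7, a triple bond from C7 to a positively charged N3, and a methylene end C4 with the negative formal charge. The other partner is `CCS[CH:1]=[CH2:6]`. Here C1 bears the ethylthio group and C6 is the free methylene end of the alkene. The product is `CCS[C@H:1]1[C:7](C)=[N:3][CH2:4][CH2:6]1`. I trace its ring: C1, C7, N3, C4, C6, back to C1. Five atoms. In it C7 keeps its methyl group and is doubly bonded to N3, and the sulfur substituent stays on C1. C1-C6 drops to a single bond. The whole change reads `C[C:7]#[N+:3][CH2-:4].CCS[CH:1]=[CH2:6]>>CCS[C@H:1]1[C:7](C)=[N:3][CH2:4][CH2:6]1`.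

So the substituted carbon C1 is joined to C7, and the two methylene ends C4 and C6 are joined to each other. That much the drawings tell me.

What is open? Where on the path does the transition state lie? How high is it? How long are the two new bonds there? Do they change in one go, or is there a stop on the way?

I fix my conventions now. For the energies, the level is B3LYP-D3(BJ)/def2-SVP in the gas phase and the energies are given in electronic energy, unless something else is named; a barrier is counted from the complex of the two partners. For the bonding, the charges are IAO charges and the bond orders are of Wiberg's kind, in the IAO basis.

I begin with the shape of the path, and the path runs in one stage. No intermediate to look for, then. I go on to the top.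

At the top I look at the two gaps, from C7 to C1 and from C4 to C6. 42% into the stretch of the path in which the bonds change, the electronic energy at B3LYP-D3(BJ)/def2-SVP in the gas phase stands at 7.6 kcal/mol above the complex of the two partners; C7-C1 is 2.45 Å long (bond order 0.21), C4-C6 is 2.51 Å long (0.24). For the position of the saddle point, the transition state lies at 42% of the stretch of the path in which the bonds change, and judged by how far the bond changes have come, the transition state is early. Which of the two new bonds has come further there? By the computed bond orders, C4-C6 and C7-C1 are about equally far along at the transition state.

That settles the height. The climb comes out as a 7.6 kcal/mol barrier in electronic energy above the complex of the two partners at B3LYP-D3(BJ)/def2-SVP in the gas phase. On the same geometries the second method has an 8.1 kcal/mol barrier in electronic energy above the complex of the two partners at ωB97M-V/def2-TZVP//B3LYP-D3(BJ)/def2-SVP in the gas phase.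

Next I want the place where each new bond reaches its midpoint. For the bond at the substituted carbon, C7-C1 is half changed at 62% of the stretch of the path in which the bonds change. For the bond between the methylene ends, C4-C6 is half changed at 58% of that stretch.

One more stop, on the product side of the top. What do the same two distances and the energy look like there? 74% into the stretch of the path in which the bonds change, the electronic energy at B3LYP-D3(BJ)/def2-SVP in the gas phase stands at 13.6 kcal/mol below the complex of the two partners; C7-C1 is 2.07 Å long (bond order 0.67), C4-C6 is 1.97 Å long (0.78).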